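I start with what is drawn. The diene is `Cl[C:6]1=[CH:5]C[CH:7]=[CH:3]1`. It is a ring of five atoms. The ends of its diene are C5 and C7, and a methylene links them. Chlorine stands on C6, right next to C5. C3 sits next to C7 and carries only hydrogen. The imine is `C/[N:2]=[CH:4]/c1ccoc1`. A methyl group sits on N2 and a furyl ring sits on C4. I fix those positions and move on.

Now the fork. Two bonds form in every path, and the imine can line up with the diene in two ways. The meta pairing joins C5 to C4 and C7 to N2: `Cl[C:6]1=[CH:5]C[CH:7]=[CH:3]1.C/[N:2]=[CH:4]/c1ccoc1>>C[N:2]1[C@@H:7]2C[C@@H:5]([C:6](Cl)=[CH:3]2)[C@H:4]1c1ccoc1`. The para pairing joins C7 to C4 and C5 to N2: `Cl[C:6]1=[CH:5]C[CH:7]=[CH:3]1.C/[N:2]=[CH:4]/c1ccoc1>>C[N:2]1[C@@H:5]2C[C@@H:7]([CH:3]=[C:6]2Cl)[C@H:4]1c1ccoc1`. In both pairings C4-N2 drops to a single bond, C5-C6 and C3-C7 drop to single bonds, and C3-C6 rises to a double bond. Each pairing also goes by two names, endo and exo. That makes four paths.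

From the structures alone, a forecaster would weigh the two pairings before anything else. The forecaster reasoned that the chlorine on C6 would push electron density onto C5. That would make C5 the richer, more nucleophilic end of the diene and leave C7 the poorer one. The forecaster thought that the electronegative nitrogen would pull the unoccupied orbital toward C4, and that C4 would be the electrophilic site. The forecaster judged that the best match would join C5 to C4 and C7 to N2. The para pairing would set the rich end on nitrogen and the poor end on the electrophilic carbon, and the forecaster expected that this mismatch would show in the barrier. The forecaster reasoned that the flat furyl ring could interact with the forming diene system in the endo arrangement. The forecaster expected that endo would lie below exo within each pairing, and that the pairing would be the larger effect.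

Now the energies. What follows is electronic energy at ωB97M-V/def2-TZVP on geometries from B3LYP-D3(BJ)/def2-SVP in the gas phase, with each barrier counted from the separated molecules, wherever nothing else is named. The blind forecast that the barriers would rise in the order the endo meta path, the exo meta path, the endo para path and the exo para path does not hold: in rising order of the barrier in electronic energy above the separated molecules at ωB97M-V/def2-TZVP//B3LYP-D3(BJ)/def2-SVP in the gas phase: the exo meta path, 22.9 kcal/mol, and the exo para path, 23.8 kcal/mol, about the same; the endo meta path, 27.0 kcal/mol, and the endo para path, 27.5 kcal/mol, about the same.

I walk each path to its transition state next. The reacting atoms form a ring of six atoms in each one. I want to know how far each bond has come. By bond order is meant the Wiberg bond order in the IAO basis, at B3LYP-D3(BJ)/def2-SVP. The transition state is central in all four paths.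

I take the endo meta path. Its saddle point shows lengths of 2.70 Å for C5-C4 and 1.73 Å for C7-N2 at the transition state of the endo meta path. Here C5-C4 stands at 23% of its change in bond order, and C7-N2 stands at 68% of its change in bond order. I note the sequence: at the transition state of the endo meta path, C7-N2 is further along than C5-C4.

Now the exo meta path. Its optimised structure has lengths of 2.19 Å for C5-C4 and 2.01 Å for C7-N2 at the transition state of the exo meta path. Then C5-C4 stands at 42% of its change in bond order, and C7-N2 stands at 48% of its change in bond order.

On to the endo para path, with lengths of 2.40 Å for C7-C4 and 1.88 Å for C5-N2 at the transition state of the endo para path. Here C7-C4 stands at 33% of its change in bond order, and C5-N2 stands at 55% of its change in bond order. C5-N2 is further along than C7-C4 at the transition state of the endo para path.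

The exo para path remains. It comes to lengths of 2.22 Å for C7-C4 and 2.00 Å for C5-N2 at the transition state of the exo para path. Then C7-C4 stands at 40% of its change in bond order, and C5-N2 stands at 48% of its change in bond order.

I set the two exo paths side by side. The barrier in electronic energy above the separated molecules at ωB97M-V/def2-TZVP//B3LYP-D3(BJ)/def2-SVP in the gas phase of the exo para path and that of the exo meta path lie 0.9 kcal/mol apart, which counts as about the same. I commit to that: the exo meta path and the exo para path lie too close to name a winner.

Next, the exo meta path beside the endo meta path. The barrier in electronic energy above the separated molecules at ωB97M-V/def2-TZVP//B3LYP-D3(BJ)/def2-SVP in the gas phase of the exo meta path lies 4.1 kcal/mol below that of the endo meta path. I keep the exo meta path and bring in the endo para path. The barrier in electronic energy above the separated molecules at ωB97M-V/def2-TZVP//B3LYP-D3(BJ)/def2-SVP in the gas phase of the exo meta path lies 4.6 kcal/mol below that of the endo para path.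

One comparison remains, and it concerns the products. In rising order of the reaction energy in electronic energy between the separate, relaxed molecules of the two sides at ωB97M-V/def2-TZVP//B3LYP-D3(BJ)/def2-SVP in the gas phase: the exo para path, -17.8 kcal/mol, and the exo meta path, -17.5 kcal/mol, about the same; the endo meta path, -15.4 kcal/mol, and the endo para path, -15.1 kcal/mol, about the same.

Does the reaction energy go along with the barrier here?

Among the four paths, in every pair that differs in both, the lower barrier in electronic energy above the separated molecules at ωB97M-V/def2-TZVP//B3LYP-D3(BJ)/def2-SVP in the gas phase goes with the lower reaction energy between the separate, relaxed molecules of the two sides.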